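`n1cnc(c2c1sc(c2)-c1cc(OC)c(OC)nc1)O[C@H]1C[CH2:1][N:4]([C:6]([CH:7](C)[CH3:2])=[O:3])[CH2:5]1`

On both sides of the step every bond stays in place: the pyridine ring with its methoxy groups, the fused thiophene and pyrimidine rings, the ether oxygen and the five-membered ring that holds N4 all keep their connections. The molecule is `n1cnc(c2c1sc(c2)-c1cc(OC)c(OC)nc1)O[C@H]1C[CH2:1][N:4]([C:6]([CH:7](C)[CH3:2])=[O:3])[CH2:5]1`. The moving part is C6-N4, the link from the carbonyl carbon to the ring nitrogen. What happens here is a turn around the bond from carbon to nitrogen in a tertiary amide. Inside the ring N4 is bonded to C1 and C5, the ether oxygen sits on the ring carbon bonded to C5, and C6 carries O3 and C7, the central carbon of an isopropyl group. The source of the coordinates and energies is the neural network potential OrbMol v2.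

The forecaster began at C6-N4, read it as an amide link held by donation from N4 into the carbonyl group, and judged that losing this overlap on turning supplied most of the barrier. The five-membered ring was taken to hold back the substituents on N4 and keep it a good donor, pushing the barrier a little above that of an open-chain amide. Against this, the isopropyl group was thought to press on the ring carbon at its side in the planar minimum and to relax at the saddle, pulling the barrier down a little. With nothing around the molecule to support the polar amide, the forecaster placed the barrier below its value in a polar medium. The aryloxy group was allowed only a weak electron pull on nitrogen and the remote heteroaromatic part only a minor effect, leaving the rotamers about equal in energy. At the saddle the forecaster pictured N4 pyramidalising, C6-N4 stretching toward a single-bond value and C6-O3 contracting a little, and then committed to a single figure.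

The side of O3 is held by C5 in the starting form and by C1 in the final form. The dihedral angle O3-C6-N4-C1 is about 180° in the starting form, 58° at the top of the barrier and about -5° in the final form. In the starting form the torsion angle O3-C6-N4-C5 is about -5°, at the top of the barrier -60°, in the final form about -170°. At the top of the barrier both groups on N4 lean toward O3, one on each face of the carbonyl plane. C6-N4 is 1.36 Å in the starting form, 1.45 Å at the top of the barrier and 1.36 Å in the final form. For the axis at the saddle point the guess, 1.45 Å, equals what was computed. Just one of the two ways over the top was followed. The sum of the three bond angles at N4 reads about 330° at the top of the barrier, against 360° in the starting form and 358° in the final form. C6-O3 is 1.22 Å in the starting form, 1.20 Å at the top of the barrier and 1.22 Å in the final form. In the starting form C6-C7 is 1.52 Å, at the top of the barrier 1.51 Å, in the final form 1.53 Å. A turn about C6-C7 comes with the motion: the torsion N4-C6-C7-C2 moves from about -150° through -63° at the top of the barrier to about 50°.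

Gas-phase electronic energy is meant, counted from the first minimum, unless noted. The rotation crosses a 14.6 kcal/mol barrier in electronic energy. A single initial conformer stands behind the barrier. The same step carries a barrier of 14.8 kcal/mol in free energy at 298 K, low modes treated after Grimme. On the barrier in electronic energy the forecaster offered 16.5 kcal/mol, which is 1.9 kcal/mol too high. The end minus the start comes to 0.6 kcal/mol in electronic energy, and the two count as level. The free energy of the step at 298 K comes to 1.1 kcal/mol. The potential mimics ωB97M-V in def2-TZVPD.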